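`CC(=O)C[C@:6]1([N:2](C)C)[N:9]=[N:3]1`

On the carbon C6 stand two groups outside the ring: a dimethylamino group, attached through its nitrogen N2, and a methylene group that carries an acetyl group. The reaction as drawn is `CC(=O)C[C@:6]1([N:2](C)C)[N:9]=[N:3]1>>CC(=O)C[C:6][N:2](C)C.[N:9]#[N:3]`. As drawn, from left to right, this step is a loss of dinitrogen from a diazirine to a carbene.

The reactant `CC(=O)C[C:6]1([N:2](C)C)[N:9]=[N:3]1` holds a ring of three atoms, C6, N9 and N3, with a double bond drawn between the two nitrogens and a single bond from each of them to C6. The four bonds at C6 go to N9, N3, N2 and the methylene carbon, and C6 carries no hydrogen. N2 bears two methyl groups besides its bond to C6. The carbonyl carbon of the acetyl group stands one carbon away from C6, with the methylene group between them. None of the drawn structures carries a formal charge.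

One molecule on the left gives two on the right. Two bonds break, C6-N9 and C6-N3, and the three-membered ring is gone with them. N9-N3 rises to a triple bond, and these two atoms make up the product `N#N`, dinitrogen. C6-N2 is drawn as a single bond on both sides of the arrow. The new feature of the organic product `CC(=O)C[C:6][N:2](C)C` is C6 with two bonds, one to N2 and one to the methylene carbon. The methyl groups on N2, the methylene group and the acetyl group are drawn unchanged, and no hydrogen changes its place.

B3LYP-D3(BJ)/def2-SVP for energies, geometries and harmonic frequencies alike, an ideal gas at 298.15 K and 1 atm; in this class one molecule passes through the saddle point, and barriers count from the reactant at its lowest located minimum. A Gibbs free energy of activation adds to the electronic barrier the changes in zero-point energy, thermal enthalpy and, times minus the temperature, entropy. This reaction's barrier: 16.5 kcal/mol in electronic energy, 15.6 kcal/mol in free energy; the correction is -0.9 kcal/mol. In the 53 reactions counted for this class the median correction is -2.1 kcal/mol, four in five from -2.8 kcal/mol to -1.3 kcal/mol; here it lies over that range. A margin of 0.8 kcal/mol around the electronic barrier less 2.1 kcal/mol took in at least four in five of these reactions: keep it for a further reaction. Here: 14.4 kcal/mol with the median correction, 15.6 kcal/mol by the calculation: 1.2 kcal/mol apart, outside the margin.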